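On seeing `CC(C)c1cc[n:8]cc1.C=C[CH2:2][Cl:7]>>C=C[CH2:2][n+:8]1ccc(C(C)C)cc1.[Cl-:7]` the forecaster thought of N8: the isopropyl group para to it should act as a mild donor and should make N8 a little more nucleophilic. The step drawn here, read from left to right, is a Menshutkin-type alkylation of an azine at nitrogen by an alkyl halide. Partner A is `CC(C)c1cc[n:8]cc1`, which bears N8, and partner B is `C=C[CH2:2][Cl:7]`, which bears C2 and Cl7.

The ring of partner A has six atoms, one of them nitrogen, and the isopropyl group stands on the ring carbon opposite that nitrogen. Partner B carries a vinyl group on C2, and Cl7 is bonded to C2 as well. Across the arrow N8-C2 forms and C2-Cl7 breaks. Both partners are drawn neutral, while the products are drawn as a cation with a positive formal charge on N8 and a free chloride.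

The forecaster reasoned that charge would be created along the path and that the surrounding medium would stabilise the separating charges. The vinyl group next to C2 should stabilise a partially positive, trigonal carbon at the transition state, and the primary carbon should be open to attack. The forecaster expected these features to ease the displacement of chloride by a neutral nucleophile. Bringing two molecules together at standard concentration would cost free energy, and the forecaster judged the barrier with that cost included.

The forecaster assumed that the transition state would be fairly synchronous. The attack of N8 on C2 should come from the side opposite the chloride, and the bond to chlorine should break in the same motion. The carbon-chlorine bond should be stretched well beyond its normal length, and the forming nitrogen-carbon bond should remain somewhat longer than a full single bond. The forecaster guessed a value for each of these two lengths. The forecaster pictured the leaving group as fairly advanced in its departure while the new bond would still be long. The forecaster concluded that the transition state would be central on the path.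

The calculation locates the saddle point with a single imaginary frequency of 341i cm-1 and an angle N8-C2-Cl7 of 164° at the transition state. The path runs in one stage. Consider the breaking bond. The optimised path has C2-Cl7 at 1.85 Å at the reactant end of the path and C2-Cl7 at 2.36 Å at the transition state. The forecast of 2.40 Å for C2-Cl7 is 0.04 Å longer than the calculated value and counts as a hit. The new bond comes next. The computed path has N8-C2 at 1.49 Å at the product end of the path and N8-C2 at 2.32 Å at the transition state. The forecast of 2.10 Å for N8-C2 is 0.22 Å shorter than the calculated value.

Electronic measures are the next matter. Charges are IAO charges and bond orders are Wiberg bond orders in the IAO basis, at B3LYP-D3(BJ)/ma-def2-SVP (with p functions on hydrogen). The calculation assigns N8-C2 with a bond order of 0.23 at the transition state and C2-Cl7 with a bond order of 0.44. N8-C2 stands at 23% of its change in bond order, and C2-Cl7 stands at 53% of its change in bond order. The two forming and breaking bonds have made 38% of their change in bond order on average, with a synchronicity of 0.61 at the transition state. By these bond orders, the transition state is less synchronous than the forecaster assumed. The blind forecast that the transition state would be central does not hold: the transition state is early. At the transition state, C2-Cl7 is further along than N8-C2, and along the path C2-Cl7 changes before N8-C2. How do the two bonds share the motion of the saddle point? Of the stretching of the two forming and breaking bonds in the imaginary mode, N8-C2 makes up 45%.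

Charge moves between the partners as well. Partner A has given up 0.20 e of charge at the transition state, and partner B has taken up 0.20 e of charge at the transition state. Among the atoms, the leaving one has Cl7 with a charge of -0.19 e at the reactant end of the path and Cl7 with a charge of -0.63 e at the transition state. The carbon under attack has C2 with a charge of -0.21 e at the reactant end of the path and C2 with a charge of -0.07 e at the transition state. The attacking atom has N8 with a charge of -0.33 e at the reactant end of the path and N8 with a charge of -0.22 e at the transition state.

What do the frontier orbitals of the two molecules offer? The calculation places the HOMO of partner A at -7.4 eV at B3LYP-D3(BJ)/ma-def2-SVP (with p functions on hydrogen) opposite the LUMO of partner B at -1.0 eV at B3LYP-D3(BJ)/ma-def2-SVP (with p functions on hydrogen), with a gap of 6.4 eV from the HOMO of partner A to the LUMO of partner B at B3LYP-D3(BJ)/ma-def2-SVP (with p functions on hydrogen). The other pairing has a gap of 6.6 eV from the HOMO of partner B to the LUMO of partner A at B3LYP-D3(BJ)/ma-def2-SVP (with p functions on hydrogen).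

The energies remain. The level is ωB97M-V/def2-TZVP//B3LYP-D3(BJ)/ma-def2-SVP (with p functions on hydrogen) in a conductor-like polarizable continuum model of acetonitrile and the energies are given in free energy (low modes after Grimme, 1 M), unless something else is named; a barrier is counted from the separated molecules; the geometries were optimised in that medium too. Reshaping the two molecules for the saddle point has its price. The electronic distortion energy of partner B at B3LYP-D3(BJ)/ma-def2-SVP (with p functions on hydrogen) in a conductor-like polarizable continuum model of acetonitrile, 14.7 kcal/mol, is larger than that of partner A, 0.2 kcal/mol. Against this stands an electronic interaction energy of -7.3 kcal/mol between the two distorted partners at the transition state at B3LYP-D3(BJ)/ma-def2-SVP (with p functions on hydrogen) in a conductor-like polarizable continuum model of acetonitrile. The electronic climb appears in the calculation as a barrier in electronic energy above the separated molecules at B3LYP-D3(BJ)/ma-def2-SVP (with p functions on hydrogen) in a conductor-like polarizable continuum model of acetonitrile that comes to 7.7 kcal/mol. Now the medium of the calculation. Going from the gas phase to a conductor-like polarizable continuum model of acetonitrile at B3LYP-D3(BJ)/ma-def2-SVP (with p functions on hydrogen), both on the geometries optimised in a conductor-like polarizable continuum model of acetonitrile, in electronic energy, lowers the barrier, counted from the separated molecules, by 6.9 kcal/mol. Then the step as a whole, for which the calculation gives a -5.9 kcal/mol reaction energy in free energy (low modes after Grimme, 1 M) between the separate, relaxed molecules of the two sides at ωB97M-V/def2-TZVP//B3LYP-D3(BJ)/ma-def2-SVP (with p functions on hydrogen) in a conductor-like polarizable continuum model of acetonitrile. The barrier itself closes the account. The barrier in free energy (low modes after Grimme, 1 M) above the separated molecules in a conductor-like polarizable continuum model of acetonitrile, always with the saddle point and the minima on both sides as optimised at B3LYP-D3(BJ)/ma-def2-SVP (with p functions on hydrogen), comes to 18.1 kcal/mol at B3LYP-D3(BJ)/ma-def2-SVP (with p functions on hydrogen), 28.0 kcal/mol at M06-2X/def2-TZVP, 24.8 kcal/mol at PBE0-D3(BJ)/def2-TZVP, 26.8 kcal/mol at ωB97X-D/def2-TZVP and 27.0 kcal/mol at ωB97M-V/def2-TZVP. The blind forecast of 22.0 kcal/mol for the barrier in free energy (low modes after Grimme, 1 M) above the separated molecules at ωB97M-V/def2-TZVP//B3LYP-D3(BJ)/ma-def2-SVP (with p functions on hydrogen) in a conductor-like polarizable continuum model of acetonitrile lies 5.0 kcal/mol under the calculated value.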